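Two groups sit next to the reacting atoms in `CO[C:8](=[CH2:4])[N-:3][N+:2]#[C:1]c1ccccc1>>CO[C:8]1=[N:3][N:2]=[C:1](c2ccccc2)[CH2:4]1`: a phenyl ring on C1 and a methoxy group on C8. C4 is a methylene end, N3 bears the formal negative charge and N2 the formal positive one. The step drawn here, read from left to right, is a 1,5-electrocyclisation of an N-vinyl nitrile imine.

What has to change? One bond forms, C1-C4, and it joins the two ends of the chain, so a ring closes. The product carries a five-membered ring. In the drawing C8-C4 drops to a single bond and N3-C8 rises to a double bond, while C1-N2 is drawn triple on the left and double on the right. N3-N2 is drawn single on both sides. Which of these bonds has moved at the saddle point, and how far? A drawing cannot say.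

For what comes next, bond orders are Wiberg bond orders in the IAO basis and charges are IAO charges, at B3LYP-D3(BJ)/def2-SVP. What distance is left across the closing gap? The transition state has C1-C4 at 2.49 Å at the transition state, against C1-C4 at 1.51 Å at the product end of the path. How much of the new bond is there at the saddle point? C1-C4 stands at 24% of its change in bond order at the transition state, with a bond order of 0.29 for C1-C4. And the bonds inside the chain? The carbon end of the chain carries a bond order of 1.49 for C8-C4 and a bond order of 1.24 for N3-C8. Along the nitrogen end stand a bond order of 1.35 for N3-N2 and a bond order of 2.01 for C1-N2.

Does charge pass between the two ends of the chain on the way to this point? The calculation has a charge of -0.45 e on C4 at the reactant end of the path, beside a charge of -0.43 e on C4 at the transition state. At the other end it has a charge of 0.06 e on C1 at the reactant end of the path, beside a charge of 0.05 e on C1 at the transition state.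

Where between reactant and product does the saddle point lie? The transition state is early. Do the bonds change in one go, or in separate stages? Along the path the bonds change in one stage.

How high is the climb to the saddle point? Unless something else is named, an energy here is a free energy (low modes after Grimme, 1 M) at ωB97M-V/def2-TZVP on geometries from B3LYP-D3(BJ)/def2-SVP in the gas phase, and a barrier is counted from the reactant at its lowest located minimum. A careful reader then asks whether the answer hangs on the method. In the calculation, on the geometries optimised at B3LYP-D3(BJ)/def2-SVP, the saddle point's and those of the minima on both sides, the barrier in free energy (low modes after Grimme, 1 M) above the reactant at its lowest located minimum in the gas phase comes to 14.2 kcal/mol at B3LYP-D3(BJ)/def2-SVP, 13.3 kcal/mol at B3LYP-D3(BJ)/def2-TZVP, 14.6 kcal/mol at PBE0-D3(BJ)/def2-SVP, 12.6 kcal/mol at ωB97X-D/6-311+G(d,p) and 11.6 kcal/mol at ωB97M-V/def2-TZVP. Does a surrounding continuum move the height? Going from the gas phase to the SMD (solvation model based on density) continuum model of acetonitrile at B3LYP-D3(BJ)/def2-SVP, in electronic energy, moves the barrier, counted from the reactant at its lowest located minimum, by 0.9 kcal/mol, which counts as about the same.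

One question remains: where does the step end? The ring closure comes out with a -53.1 kcal/mol reaction energy in free energy (low modes after Grimme, 1 M) between the separate, relaxed molecules of the two sides at ωB97M-V/def2-TZVP//B3LYP-D3(BJ)/def2-SVP in the gas phase.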